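`[BH3-:9][NH3+:7].COC[C:3](c1ccoc1)=[O:1]>>[BH2:9][NH2:7].COC[C@H:3](c1ccoc1)[OH:1]`

`[BH3-:9][NH3+:7].COC[C:3](c1ccc(F)cc1)=[O:1]>>[BH2:9][NH2:7].COC[C@@H:3](c1ccc(F)cc1)[OH:1]`

Taken from left to right as drawn, the one reaction is a transfer of two hydrogens from an amine borane to a carbonyl group and so is the other.

The single change between the two structures is the group on C3: a 3-furyl group in the 3-furyl member, a 4-fluorophenyl group in the 4-fluorophenyl member. On the left-hand side of each reaction stand the amine borane, with a negative formal charge on B9 and a positive one on N7, and a ketone in which C3 carries O1 by a double bond, the ring group and a methoxymethyl group. On the right-hand side stand an uncharged compound of B9 and N7 with two hydrogens on each of these atoms, and a secondary alcohol in which C3 bears the former H9 and O1 bears the former H7. In both members H9-C3 and H7-O1 are new bonds, B9-H9 and H7-N7 are lost, and C3-O1 drops to a single bond. The changed group sits directly on C3, an atom whose bonds change, on both sides of each reaction, and is bonded to it through a ring carbon. The 3-furyl group is a five-membered ring holding one oxygen atom. The 4-fluorophenyl group is a six-membered carbon ring whose fluorine stands opposite the ring carbon of attachment.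

Reactants and products keep the structures optimised at B3LYP-D3(BJ)/def2-SVP, where their harmonic frequencies are computed as well; what is compared throughout is the reaction energy at B3LYP-D3(BJ)/def2-SVP in the gas phase; a reaction energy is, for both members, the difference between the separate, relaxed molecules of the two sides, left-hand side subtracted from right-hand side; two reaction energies within 1.0 kcal/mol of each other are too close to call; otherwise the more negative one is named as the lower; each free energy is that of ideal gases at 1 atm and 298.15 K.

Taken in electronic energy, the reaction energy is -16.3 kcal/mol in the 3-furyl member's case and -17.6 kcal/mol in the 4-fluorophenyl member's, so that the 4-fluorophenyl member lies 1.3 kcal/mol lower.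

In free energy the reaction energy of the 3-furyl member is -15.4 kcal/mol and that of the 4-fluorophenyl member -16.6 kcal/mol; the two differ by 1.2 kcal/mol, with the 4-fluorophenyl member the lower.

Subtracting the 3-furyl member's reaction energy from the 4-fluorophenyl member's gives the energy of a formal exchange: the 4-fluorophenyl member's reaction forwards, the 3-furyl member's backwards.

As the kind of energy changes, the 3-furyl member's reaction energy shifts by +0.9 kcal/mol, the 4-fluorophenyl member's by +1.0 kcal/mol; the difference was -1.3 kcal/mol and becomes -1.2 kcal/mol: a change of 0.1 kcal/mol.

In this class, where 271 pairs of 249 reactions are counted, the median shift of a reaction energy is 2.0 kcal/mol in size, the median change of a difference 0.4 kcal/mol; eight in ten differences change by 0.8 kcal/mol or less; a lower member is named in electronic energy in 198 pairs; in free energy that member stays lower in 184, gives way in none, and the call is too close in 14; this pair is part of that count.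

In the case of one more pair from this class, take the difference as it stands in electronic energy and use that value in free energy: eight pairs out of ten stay within 0.8 kcal/mol; in 184 of the 198 ranked pairs the lower member stays the same; for a single reaction energy the median shift is 2.0 kcal/mol, two times the difference's 0.4 kcal/mol or more; what is measured is the change of the kind of energy, not the error of the harmonic treatment.

For this pair the rule is off by 0.1 kcal/mol, a miss within the 0.8 kcal/mol that covers eight pairs in ten; the 4-fluorophenyl member stays the lower member, in electronic energy and in free energy.

How often such an estimate holds was counted on some computed cases of the class; for further cases it may hold less often.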